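I start with the bonds in the drawn step: `CCC(CC)(CC)n1cnc2c1[n:3]cnc2N.C[CH2:1][Br:5]>>c1nc2c(n1C(CC)(CC)CC)[n+:3](cnc2N)[CH2:1]C.[Br-:5]`. N3-C1 forms and C1-Br5 breaks. I read the atoms. C1 is the methylene carbon of the bromoethane, bonded to Br5 and to a methyl group. N3 is a ring nitrogen of the substrate, bonded to two ring carbons and carrying no substituent. In the product N3 bears C1 and a formal positive charge, and Br5 stands alone as bromide. The change drawn is a displacement of halide from an alkyl halide by a pyridine-type ring nitrogen.

Now my questions. How high is the saddle point? Does one number answer that? What happens when I change the kind of energy? What happens when I change the zero?

I fix my convention. Values are gas-phase electronic energy, measured from the separated molecules, unless said otherwise. OrbMol v2 (a neural network potential) produced the geometries and energies. I write down my reference number: this step has a 34.3 kcal/mol barrier, in electronic energy, above the isolated molecules. The barrier rests on a single starting conformer.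

Next, the kind of energy. I go straight to free energy. Low modes need a word: after Grimme, each vibration's entropy lies between that of a harmonic oscillator and that of a free rotor, the softer vibration sitting nearer the rotor, while zero-point energy and enthalpy stay harmonic. Free energy (low modes treated after Grimme, 1 atm and 298 K) in place of electronic energy lifts the barrier measured from the separate molecules by 13.7 kcal/mol. I note the new figure: a 48.0 kcal/mol barrier, in free energy, above the isolated molecules.

Now the zero. Two partners give me two places to count from. Counting from the two partners' complex instead of the separate molecules adds 5.5 kcal/mol to the electronic barrier. I write that count down as a 39.8 kcal/mol barrier, in electronic energy, above the two partners' complex. One entry remains, and I complete the set with a 41.1 kcal/mol barrier, in free energy, above the complex of both partners. The potential imitates ωB97M-V/def2-TZVPD.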